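`FC(F)(F)[C:5]1=[N:8][C@@H:1](c2ccncc2)[CH2:9]1`

The one change sits on C1: `FC(F)(F)[C:5]1=[N:8][C@@H:1](c2ccncc2)[CH2:9]1` carries a 4-pyridyl group there, and `CCC(=O)[C@H:1]1[CH2:9][C:5](C(F)(F)F)=[N:8]1` carries a propanoyl group. The rest of the two molecules is identical, a ring of four atoms with a trifluoromethyl group on the carbon of its carbon-nitrogen double bond.

Before anything is claimed about either group, what has to be known is which bonds are at stake. The drawn reaction answers that: `FC(F)(F)[C:5]1=[N:8][C@@H:1](c2ccncc2)[CH2:9]1>>FC(F)(F)[C:5](/[N:8]=[CH:1]/c1ccncc1)=[CH2:9]`. C9-C1 breaks and the ring opens. C5-N8 drops to a single bond, N8-C1 rises to a double bond, and C9-C5 rises to a double bond. The propanoyl member makes the same changes at the same atoms. The varied group stands directly on an atom that loses a bond, and that same atom ends up doubly bonded to N8.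

Three things stay open. How high is the barrier in each member? How far has the breaking bond come at each transition state? Where does each reaction end? These are for the calculation to answer.

The barrier comes first, and it needs a convention: energies are given in electronic energy at ωB97M-V/def2-TZVP//B3LYP-D3(BJ)/def2-SVP in the gas phase, unless something else is named, and a barrier is counted from the reactant at its lowest located minimum. In the calculation, from the propanoyl member to the 4-pyridyl member the barrier in electronic energy above the reactant at its lowest located minimum at ωB97M-V/def2-TZVP//B3LYP-D3(BJ)/def2-SVP in the gas phase goes down by 4.1 kcal/mol, from 35.5 kcal/mol to 31.4 kcal/mol.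

A barrier alone leaves the transition states themselves open. What has to be looked at there is the bond at the carbon that carries the group, C9-C1. To measure it, a scale is required: the bond orders are of Wiberg's kind, in the IAO basis, at B3LYP-D3(BJ)/def2-SVP. How far has C9-C1 gone at each saddle point? Here the share of its change in bond order that C9-C1 has made at the transition state of the propanoyl member, 43%, and that at the transition state of the 4-pyridyl member, 44%, are about the same. And where do these structures lie on the path? The transition state is central in both members. The shape of the propanoyl transition state is s-trans: the oxygen of the non-reacting carbonyl group on C1 lies on the side of its bond to C1 away from the forming double bond N8-C1.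

The other end of the path still has to be examined. How do the two open products compare with their rings? The reaction energy in electronic energy between the separate, relaxed molecules of the two sides at ωB97M-V/def2-TZVP//B3LYP-D3(BJ)/def2-SVP in the gas phase for the 4-pyridyl member, -6.9 kcal/mol, is lower than that for the propanoyl member, -4.0 kcal/mol.

One more check is owed to the barriers themselves. What do they look like with the functional used for the geometries? The barrier in electronic energy above the reactant at its lowest located minimum at B3LYP-D3(BJ)/def2-SVP in the gas phase for the 4-pyridyl member, 27.2 kcal/mol, is lower than that for the propanoyl member, 31.7 kcal/mol.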